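`C[C@@H:1]1[CH:9]=[C:5](c2ccc([N+](=O)[O-])cc2)[CH2:2][C:4]1=[O:8]`

Two bonds have to break here, C1-C4 and C2-C4, and no bond between new partners is made: `C[C@@H:1]1[CH:9]=[C:5](c2ccc([N+](=O)[O-])cc2)[CH2:2][C:4]1=[O:8]>>C/[CH:1]=[CH:9]\[C:5](c1ccc([N+](=O)[O-])cc1)=[CH2:2].[C-:4]#[O+:8]`. Those two bonds are the only links that tie the carbonyl carbon C4 into the ring, so once both are gone, C4 and O8 walk off as carbon monoxide.

I read the left-hand structure the way I read any starting material. The ring has five atoms, a ketone among them. Going round it, the atoms are C1, C9, C5, C2 and C4. C1 carries the methyl group and one hydrogen, and it is a stereocentre as drawn. C2 is a methylene. C9 and C5 share the ring's double bond, and C5 also carries the nitrophenyl group. C4 carries O8 as the ketone.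

The step drawn here, read from left to right, is a cheletropic loss of carbon monoxide from a cyclic ketone to a diene.

The rest of the job can be read from the right of the arrow. C1-C9 rises to a double bond. C5-C2 rises to a double bond. C9-C5 drops to a single bond. C4-O8 rises to a triple bond, the way carbon monoxide is drawn. The methyl group stays on C1 and the nitrophenyl group stays on C5, and C2 ends up as a methylene end of the diene.

That makes six bonds on the list, and anyone planning around this step wants a few plain answers. How high is the climb to lose carbon monoxide? Where along the path does the top stand? Do C1-C4 and C2-C4 let go together, or does one go while the other waits? And what is the energy difference between the two ends of the path?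

Two conventions come in at this point. Unless something else is named, an energy here is an electronic energy at B3LYP-D3(BJ)/def2-SVP in the gas phase, and a barrier is counted from the minimum at the reactant end of the path. The bond orders are of Wiberg's kind, in the IAO basis.

On the climb, the place to look is the pair of bonds from C4 into the ring, their lengths and their bond orders. At 25% of the stretch of the path in which the bonds change the electronic energy at B3LYP-D3(BJ)/def2-SVP in the gas phase is 39.8 kcal/mol above the minimum at the reactant end of the path, with C1-C4 at 1.83 Å (bond order 0.75), C2-C4 at 1.84 Å (0.76).

Next comes the top of the climb. How far along does it stand? The transition state lies at 54% of the stretch of the path in which the bonds change. Judged by how far the bond changes have come, the transition state is late. The calculation puts the climb at a barrier in electronic energy above the minimum at the reactant end of the path at B3LYP-D3(BJ)/def2-SVP in the gas phase that comes to 57.8 kcal/mol. Beside it stands a barrier in electronic energy above the minimum at the reactant end of the path at ωB97M-V/def2-TZVP//B3LYP-D3(BJ)/def2-SVP in the gas phase that comes to 60.1 kcal/mol.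

Now the pair of bonds themselves. C1 carries a methyl group and C2 carries two hydrogens, so the two ends of the ring differ. Do they part in turn? Along the path the bonds change in one stage, and along the path C2-C4 and C1-C4 change together. C1-C4 reaches half of its change at 48% of the stretch of the path in which the bonds change, and C2-C4 reaches half of its change at 48% of that stretch. At the transition state, C1-C4 and C2-C4 are about equally far along.

Past the top, keep watching the same two bonds to C4. At 99% of the stretch of the path in which the bonds change the electronic energy at B3LYP-D3(BJ)/def2-SVP in the gas phase is 42.4 kcal/mol above the minimum at the reactant end of the path, with C1-C4 at 2.64 Å (bond order 0.05), C2-C4 at 2.64 Å (0.06). The point at 99% of that stretch is not the path's end: its energy stands 11.1 kcal/mol above the minimum at the product end of the path. The step as drawn carries a reaction energy in electronic energy between the minima at the two ends of the path at B3LYP-D3(BJ)/def2-SVP in the gas phase that comes to 31.3 kcal/mol. For steps of this kind the more reliable ωB97M-V/def2-TZVP puts the reaction energy about 4 kcal/mol lower than B3LYP-D3(BJ)/def2-SVP does, which would make it about +27 kcal/mol for this step.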